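What has to be made and what has to be broken in `COC(OC)[CH2:5][OH:6].COC[N:7]=[CH2:4]>>COC(OC)[CH:5]=[O:6].COC[NH:7][CH3:4]`? H5-C4 forms, H6-N7 forms, H5-C5 breaks and O6-H6 breaks. Read off the drawing, C5-O6 rises to a double bond and C4-N7 drops to a single bond. The carbon next to C5 carries two methoxy groups, and the drawing leaves them as they are; the methoxymethyl group on N7 stays as drawn too. As drawn, from left to right, this step is an uncatalysed transfer of two hydrogens from an alcohol to an imine.

Before a barrier is taken on trust, what has to be known? To begin with, where the structures come from. The saddle point and the minima on both sides were optimised at B3LYP-D3(BJ)/def2-SVP in the gas phase, and every other level here is a single point on those geometries. What remains open can be put as questions. How high is the barrier where the structures were found? What does each other level make of this one saddle point? And how far does each of those numbers stand from the first?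

Here the level is B3LYP-D3(BJ)/def2-SVP in the gas phase, energies are told in electronic energy and a barrier is measured from the separated molecules, save where something else is named. The calculation gives the step a 17.0 kcal/mol barrier above the separated molecules, in electronic energy at B3LYP-D3(BJ)/def2-SVP in the gas phase.

That is one level, and one level alone. What does B3LYP/def2-SVP make of this saddle point? Its single point carries a 24.1 kcal/mol barrier above the separated molecules, in electronic energy at B3LYP/def2-SVP//B3LYP-D3(BJ)/def2-SVP in the gas phase. Another functional and another basis set arrive with M06-2X/6-31G(d), and there the step has a 25.8 kcal/mol barrier above the separated molecules, in electronic energy at M06-2X/6-31G(d)//B3LYP-D3(BJ)/def2-SVP in the gas phase. Next stands ωB97X-D/6-311+G(d,p), which brings a 26.4 kcal/mol barrier above the separated molecules, in electronic energy at ωB97X-D/6-311+G(d,p)//B3LYP-D3(BJ)/def2-SVP in the gas phase. With the basis set changed once again, ωB97X-D/def2-TZVP comes with a 27.2 kcal/mol barrier above the separated molecules, in electronic energy at ωB97X-D/def2-TZVP//B3LYP-D3(BJ)/def2-SVP in the gas phase.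

Now the two ends of the step: what separates the products from the reactants? The structures' own level assigns a reaction energy of -6.4 kcal/mol between the separate, relaxed molecules of the two sides, in electronic energy at B3LYP-D3(BJ)/def2-SVP in the gas phase. The first two single points bring a reaction energy of -6.2 kcal/mol between the separate, relaxed molecules of the two sides, in electronic energy at B3LYP/def2-SVP//B3LYP-D3(BJ)/def2-SVP in the gas phase and a reaction energy of -5.8 kcal/mol between the separate, relaxed molecules of the two sides, in electronic energy at M06-2X/6-31G(d)//B3LYP-D3(BJ)/def2-SVP in the gas phase. The remaining two bring a reaction energy of -6.0 kcal/mol between the separate, relaxed molecules of the two sides, in electronic energy at ωB97X-D/6-311+G(d,p)//B3LYP-D3(BJ)/def2-SVP in the gas phase and a reaction energy of -5.9 kcal/mol between the separate, relaxed molecules of the two sides, in electronic energy at ωB97X-D/def2-TZVP//B3LYP-D3(BJ)/def2-SVP in the gas phase.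

That leaves the last question, taken in the order used for the barriers: how far, level by level, does each number stand from the one at the optimisation level? Going from B3LYP-D3(BJ)/def2-SVP to B3LYP/def2-SVP//B3LYP-D3(BJ)/def2-SVP, in electronic energy in the gas phase, raises the barrier, counted from the separated molecules, by 7.1 kcal/mol. Next, going from B3LYP-D3(BJ)/def2-SVP to M06-2X/6-31G(d)//B3LYP-D3(BJ)/def2-SVP, in electronic energy in the gas phase, raises the barrier, counted from the separated molecules, by 8.8 kcal/mol. Then, going from B3LYP-D3(BJ)/def2-SVP to ωB97X-D/6-311+G(d,p)//B3LYP-D3(BJ)/def2-SVP, in electronic energy in the gas phase, raises the barrier, counted from the separated molecules, by 9.4 kcal/mol. And at the end of the series, going from B3LYP-D3(BJ)/def2-SVP to ωB97X-D/def2-TZVP//B3LYP-D3(BJ)/def2-SVP, in electronic energy in the gas phase, raises the barrier, counted from the separated molecules, by 10.2 kcal/mol.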